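`CC[N+:1](=[CH2:8])[O-:7].FC(F)(F)[N:9]=[CH2:2]`

An ethyl group sits on N1 and a trifluoromethyl group on N9 in the reaction as drawn, `CC[N+:1](=[CH2:8])[O-:7].FC(F)(F)[N:9]=[CH2:2]>>CC[N:1]1[CH2:8][CH2:2][N:9](C(F)(F)F)[O:7]1`. The step drawn here, read from left to right, is a 1,3-dipolar cycloaddition of a nitrone to an imine. This way round is one of two ways in which these two partners could add; calculation alone does not settle which way such partners take in an experiment. The nitrone `[CH2:8]=[N+:1]([O-:7])CC` bears a formal positive charge on N1 and a formal negative charge on O7, and a double bond joins N1 to the methylene carbon C8, which carries two hydrogens and no other group. The imine `[CH2:2]=[N:9]C(F)(F)F` has a double bond between N9 and the methylene carbon C2, also with two hydrogens, and the trifluoromethyl group is joined to N9 through its carbon. Two bonds form: C8-C2 joins the two methylene carbons, and O7-N9 joins the oxygen of the nitrone to the nitrogen of the imine. C8-N1 drops to a single bond, and C2-N9 drops to a single bond. The product `CC[N:1]1[CH2:8][CH2:2][N:9](C(F)(F)F)[O:7]1` is a five-membered ring in which O7 is bonded to both N1 and N9, and it bears neither formal charge. The transition state of this path has the exo shape. Barriers are heights above the separated molecules; barriers are told in electronic energy, at B3LYP-D3(BJ)/def2-SVP; nothing was optimised in a solvent model: the gas-phase geometries are kept, and the energy in such a model is computed on them as they are. For this step the calculation gives a barrier of 6.8 kcal/mol in the gas phase and of 6.6 kcal/mol in a conductor-like polarizable continuum model of toluene, and the shift is -0.2 kcal/mol. Across the 63 steps counted in this class, the shifts centre on a median of +1.9 kcal/mol, with eight of ten inside +1.2 kcal/mol to +2.5 kcal/mol; this step, itself not counted, lies below that span; like most steps that carry a note of their own, this step was left out of the count. As for a further step of this class, the estimate of the barrier in the conductor-like model of toluene is the value in the gas phase plus 1.9 kcal/mol; the margin on that is 0.7 kcal/mol, the span's greatest distance from the median; that margin is on the change of medium alone. For the step at hand, 6.8 kcal/mol plus 1.9 kcal/mol gives 8.7 kcal/mol; in the conductor-like model of toluene the calculation finds 6.6 kcal/mol; the gap, 2.1 kcal/mol, lies outside the margin; without the 1.9 kcal/mol of the rule the gap is 0.2 kcal/mol, the smaller of the two: here the 1.9 kcal/mol takes the estimate further off.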